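Look first at what you can read off the drawings. In `[CH:8]#[N+:4][S-:3]` carbon C8 carries a hydrogen, and in `N#CC[C:8]#[N+:4][S-:3]` it carries a cyanomethyl group, a methylene with a cyano group on its far side. The partner is the same in both members: `C[C:1]1=[CH:2]CCC1=O`, where C1 bears the methyl group and stands next to the carbonyl carbon, and C2 carries a hydrogen. Which bonds must form? C8-C2 forms, and S3-C1 forms. So where does the change sit? On C8 itself, an atom that gains a bond.

What would you expect from the structures alone? One would expect the cyano group to draw electrons through the methylene and to weaken the flow of electrons from the C8 partner into the ketone. The forecaster also expected the methylene to hinder the approach at C8. Both effects should point to the hydrogen member for the lower barrier, and the forecaster guessed a value for the gap.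

Energies are given in electronic energy at ωB97M-V/def2-TZVP//B3LYP-D3(BJ)/def2-SVP in the gas phase, unless something else is named, and a barrier is counted from the separated molecules. Now the order of the two barriers. The blind forecast that the hydrogen member would have the lower barrier does not hold: the barrier in electronic energy above the separated molecules at ωB97M-V/def2-TZVP//B3LYP-D3(BJ)/def2-SVP in the gas phase for the cyanomethyl member, 7.4 kcal/mol, is lower than that for the hydrogen member, 10.0 kcal/mol. How wide is the difference? In the calculation, the barrier in electronic energy above the separated molecules at ωB97M-V/def2-TZVP//B3LYP-D3(BJ)/def2-SVP in the gas phase of the cyanomethyl member lies 2.6 kcal/mol below that of the hydrogen member. The blind forecast of 1.5 kcal/mol for the gap by which the hydrogen member would lie below the other, both barriers taken in electronic energy above the separated molecules at ωB97M-V/def2-TZVP//B3LYP-D3(BJ)/def2-SVP in the gas phase, came out 4.1 kcal/mol too large.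

What do you find at the two transition states? Start with the bond at the changed atom, C8-C2. The hydrogen member shows a C8-C2 distance of 2.18 Å at the transition state of the hydrogen member, and the cyanomethyl member shows a C8-C2 distance of 2.21 Å at the transition state of the cyanomethyl member. By bond order is meant the Wiberg bond order in the IAO basis, at B3LYP-D3(BJ)/def2-SVP. Now take S3-C1 and the two forming bonds side by side. The two members are about the same in the S3-C1 distance, the mean share of their change in bond order that the two forming bonds have made and the synchronicity, all at the transition state, and the transition state is early in both members.

Where does the step end? The reaction energy in electronic energy between the separate, relaxed molecules of the two sides at ωB97M-V/def2-TZVP//B3LYP-D3(BJ)/def2-SVP in the gas phase for the cyanomethyl member, -53.6 kcal/mol, is lower than that for the hydrogen member, -47.4 kcal/mol. One more pair of barriers closes the case. The barrier in electronic energy above the separated molecules at B3LYP-D3(BJ)/def2-SVP in the gas phase for the hydrogen member, 4.0 kcal/mol, is higher than that for the cyanomethyl member, 1.6 kcal/mol.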